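The forecaster saw the two drawn reactants, the drawn product, the list of bonds that change and the conditions of the question; it saw no energy, no length and no bond order from the calculation. What the drawings show is quickly told. To fix the names, partner A is `[CH2:7]=[N+:2]=[N-:9]`, which bears N2, C7 and N9, and partner B is `C=CCN1C(=O)[CH:6]=[CH:8]C1=O`, which bears C6 and C8. Partner A is a chain of three heavy atoms, with the methylene carbon C7 at one end, N2 in the middle bearing the formal positive charge, and N9 at the other end bearing the formal negative charge. Partner B is a five-membered imide ring whose nitrogen carries an allyl group; C6 and C8 are joined by the ring's double bond, and each of them stands next to a carbonyl carbon. In the product `C=CCN1C(=O)[C@H:8]2[N:9]=[N:2][CH2:7][C@H:6]2C1=O` a second five-membered ring is fused onto the imide. C7-C6 forms and N9-C8 forms, while C6-C8 and N2-C7 each drop to a single bond. The whole change reads `[CH2:7]=[N+:2]=[N-:9].C=CCN1C(=O)[CH:6]=[CH:8]C1=O>>C=CCN1C(=O)[C@@H:6]2[CH2:7][N:2]=[N:9][C@@H:8]2C1=O`.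

From these drawings the forecaster reasoned toward a barrier. It reasoned that the two carbonyl groups would bring down the empty orbital of the ring's double bond, so that the interaction with the carbon end of the three-atom chain should be the leading one. The forecaster judged the chain to be among the most reactive and nucleophilic of its kind, and it expected the cost in entropy to be largely paid already in the complex of the two molecules. On the distances, the forecaster argued that the equal substitution of the two ring carbons should keep the two new bonds close in their development. It thought the carbon end to be the stronger nucleophile, so that the carbon-carbon contact would be the tighter of the two at the saddle point and the carbon-nitrogen contact the wider. The forecaster inferred that a reaction releasing free energy over such a barrier should have an early transition state.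

The geometry comes before the energies. The reacting atoms form a ring of five atoms at the saddle point, which carries a single imaginary frequency of 415i cm-1. The optimised structure has C7-C6 measuring 2.17 Å at the transition state. For this contact, the forecast of 2.22 Å for C7-C6 was 0.05 Å too long, which counts as a hit. The second contact appears with N9-C8 measuring 2.39 Å. The forecast of 2.42 Å for N9-C8 was 0.03 Å too long, which counts as a hit. At the far end the same two bonds are found as C7-C6 measuring 1.54 Å at the product end of the path and N9-C8 measuring 1.50 Å.

How far the bonding has come at the saddle point needs a convention: the charges are IAO charges and the bond orders are of Wiberg's kind, in the IAO basis, at B3LYP-D3(BJ)/def2-SVP. By that count C7-C6 has made 38% of its change in bond order at the transition state, and N9-C8 has made 25% of its change in bond order. In the calculation, on average the two forming bonds stand at 31% of their change in bond order. The double bond of the imide ring stands at a bond order of 1.50 for C6-C8. As to the place of the saddle point on the path, the blind forecast that the transition state would be early holds: the saddle point is early.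

The energies need their convention as well: barriers are counted from the complex of the two partners; unless something else is named they are given in free energy (low modes after Grimme, 1 atm), in the gas phase, at ωB97M-V/def2-TZVP//B3LYP-D3(BJ)/def2-SVP. The two ends of the path are separated by a -28.8 kcal/mol reaction energy in free energy (low modes after Grimme, 1 atm) between the minima at the two ends of the path at ωB97M-V/def2-TZVP//B3LYP-D3(BJ)/def2-SVP in the gas phase. A decomposition is available for the electronic energy alone: the 16.0 kcal/mol of electronic energy to distort partner A, the 6.9 kcal/mol of electronic energy to distort partner B and the electronic interaction energy of -18.8 kcal/mol between them add up to the barrier of 4.1 kcal/mol in electronic energy above the separated molecules at B3LYP-D3(BJ)/def2-SVP in the gas phase. The climb from the complex comes out as a 15.1 kcal/mol barrier in free energy (low modes after Grimme, 1 atm) above the complex of the two partners at ωB97M-V/def2-TZVP//B3LYP-D3(BJ)/def2-SVP in the gas phase. Set against that number, the blind forecast of 14.0 kcal/mol for the barrier in free energy (low modes after Grimme, 1 atm) above the complex of the two partners at ωB97M-V/def2-TZVP//B3LYP-D3(BJ)/def2-SVP in the gas phase was 1.1 kcal/mol too low, which counts as a hit.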